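A: The forecaster saw the structures, the bonds that change, the level, the medium and the question asked. It saw none of the calculated numbers. The step as drawn is `C[Si](C)(C)CC[CH2:8][c:2]1[n:6][o:3][c:9](=O)[o:5]1>>C[Si](C)(C)CC[CH2:8][N:6]=[C:2]=[O:5].O=[C:9]=[O:3]`.

B: What stands in that ring?

A: Five atoms: C2, N6, O3, C9 and O5. C2 carries a three-carbon chain through C8, with a trimethylsilyl group at the far end of that chain, and C9 carries an oxygen outside the ring.

A: As drawn, from left to right, this step is a loss of carbon dioxide from a dioxazolone to an isocyanate (the Lossen type).

B: Which bonds have to change?

A: C8-N6 forms, while C8-C2, N6-O3 and C9-O5 break. C9 and O3 leave as carbon dioxide, and C8, N6, C2 and O5 stay in the isocyanate.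

B: What did the forecaster make of that from the drawing alone?

A: The forecaster pictured C8 sliding from C2 onto N6 while N6 was being stripped of O3. The forecaster reasoned that a simple primary carbon would give a nitrene-like nitrogen little extra stabilisation. The forecaster judged that the barrier should lie in the usual range for thermal breakdown of a dioxazolone.

B: And the geometry at the saddle point?

A: The forecaster argued that N6-O3 should be the weakest ring bond. That bond should be stretched past a normal single bond. C9-O5 should be stretched less. The shift of C8 should trail both cleavages. The forecaster concluded that the transition state should sit in the middle of the path.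

B: How high is the calculated climb?

A: The level is B3LYP-D3(BJ)/def2-TZVP//B3LYP-D3(BJ)/def2-SVP in the gas phase and the energies are given in free energy (harmonic, 1 M), unless something else is named; a barrier is counted from the minimum at the reactant end of the path. With the saddle point and the minima on both sides kept as optimised at B3LYP-D3(BJ)/def2-SVP, the barrier in free energy (harmonic, 1 M) above the minimum at the reactant end of the path in the gas phase comes to 34.2 kcal/mol at B3LYP-D3(BJ)/def2-SVP, 33.8 kcal/mol at B3LYP-D3(BJ)/6-31G(d), 39.9 kcal/mol at PBE0-D3(BJ)/def2-TZVP, 38.0 kcal/mol at ωB97M-V/def2-TZVP and 30.7 kcal/mol at B3LYP-D3(BJ)/def2-TZVP. The blind forecast of 32.0 kcal/mol for the barrier in free energy (harmonic, 1 M) above the minimum at the reactant end of the path at B3LYP-D3(BJ)/def2-TZVP//B3LYP-D3(BJ)/def2-SVP in the gas phase lies 1.3 kcal/mol over the calculated value and counts as a hit.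

B: Does a continuum medium move that barrier?

A: Going from the gas phase to the SMD (solvation model based on density) continuum model of acetonitrile at B3LYP-D3(BJ)/def2-SVP, in electronic energy, moves the barrier, counted from the reactant at its lowest located minimum, by 0.8 kcal/mol, which counts as about the same. Going from the gas phase to the SMD (solvation model based on density) continuum model of toluene at B3LYP-D3(BJ)/def2-SVP, in electronic energy, moves the barrier, counted from the reactant at its lowest located minimum, by 0.4 kcal/mol, which counts as about the same.

B: And the whole step, end to end?

A: The calculation gives a reaction energy in free energy (harmonic, 1 M) between the minima at the two ends of the path at B3LYP-D3(BJ)/def2-TZVP//B3LYP-D3(BJ)/def2-SVP in the gas phase that comes to -52.7 kcal/mol.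

B: Now the ring. What of N6-O3?

A: The optimised reactant has N6-O3 at 1.41 Å at the reactant end of the path, and the saddle point has N6-O3 at 1.94 Å at the transition state. The forecast of 1.95 Å for N6-O3 is 0.01 Å longer than the calculated value and counts as a hit.

B: The other ring bond, C9-O5?

A: Here the pair is C9-O5 at 1.38 Å at the reactant end of the path and C9-O5 at 2.17 Å at the transition state. The forecast of 1.75 Å for C9-O5 is 0.42 Å shorter than the calculated value. The guess that C9-O5 would be stretched less than N6-O3 does not hold.

B: What about the migrating carbon?

A: For its old bond the pair is C8-C2 at 1.48 Å at the reactant end of the path and C8-C2 at 1.57 Å at the transition state. Its new bond appears as C8-N6 at 2.21 Å, and then as C8-N6 at 1.44 Å at the product end of the path.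

B: How far has each bond come?

A: Bond orders are Wiberg bond orders in the IAO basis and charges are IAO charges, at B3LYP-D3(BJ)/def2-SVP. The two ring bonds that break stand at a bond order of 0.34 for N6-O3 at the transition state and a bond order of 0.18 for C9-O5. The two bonds at C8 stand at a bond order of 0.15 for C8-N6 and a bond order of 0.82 for C8-C2. N6-O3 has made 66% of its change in bond order, and C9-O5 has made 82% of its change in bond order. C8-N6 has made 14% of its change in bond order, and C8-C2 has made 20% of its change in bond order.

B: How do the ring cleavages compare with the bonds at C8?

A: N6-O3 is further along than C8-N6 at the transition state, and C9-O5 is further along than C8-C2 at the transition state.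

B: What do the two oxygens O5 and O3 carry along the way?

A: O5 goes with a charge of -0.30 e on O5 at the reactant end of the path and then a charge of -0.48 e on O5 at the transition state. O3 goes with a charge of -0.22 e on O3 at the reactant end of the path and then a charge of -0.30 e on O3 at the transition state.

B: And where on the path does the saddle point stand overall?

A: On average the four forming and breaking bonds stand at 45% of their change in bond order, with a synchronicity of 0.58 at the transition state. The blind forecast that the transition state would be central holds: the transition state is central. For steps of this kind the more reliable ωB97M-V/def2-TZVP puts the reaction energy about 7 kcal/mol higher than B3LYP-D3(BJ)/def2-TZVP does, which would make it about -46 kcal/mol in free energy for this step.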